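Where, on the way from open chain to ring, does this cation reach the top of its climb? The step as drawn is `FC(F)(F)[C+]([CH:1]=[CH2:4])[C:8](C(F)(F)F)=[CH2:9]>>FC(F)(F)C1=[C:8](C(F)(F)F)[CH2:9][CH2:4][CH+:1]1`. The step drawn here, read from left to right, is a 4 pi electrocyclic ring closure of a pentadienyl cation.

Start with the left side. Five carbons make the chain: C4, C1, the central carbon with the formal positive charge, C8 and C9. The central carbon also carries a trifluoromethyl group, and C8 carries the second one. C1 and C4 share a double bond at one end of the chain, C8 and C9 share a double bond at the other, and C4 and C9 are the two methylene ends. Those two ends have to join: C4-C9 forms, and it is the one new bond in the drawing.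

The product has a five-membered ring. In it, C4-C1 drops to a single bond, and C8-C9 drops to a single bond. A new double bond is drawn between C8 and the former central carbon, with a trifluoromethyl group on each of its carbons, and the formal positive charge is drawn on C1.

Three things are open. How close have C4 and C9 come at the transition state? How much of each drawn double bond has gone by then? Do the methylene ends change in charge on the way there?

Take the distance. The transition state has C4-C9 measuring 2.33 Å at the transition state, and the closed ring has C4-C9 measuring 1.53 Å at the product end of the path.

For the bonds, a definition is needed: by bond order is meant the Wiberg bond order in the IAO basis, by charge the IAO charge, at B3LYP-D3(BJ)/def2-SVP. The calculation has a C4-C9 bond order of 0.31 at the transition state, and C4-C9 has made 24% of its change in bond order. And the two drawn double bonds? The optimised structure at that point has a C4-C1 bond order of 1.46 and a C8-C9 bond order of 1.49. The transition state is early, and the path has a single stage.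

Now the methylene ends. The computed values are C4 with a charge of -0.08 e at the reactant end of the path and C4 with a charge of -0.12 e at the transition state. At the other end of the chain stand C9 with a charge of -0.12 e at the reactant end of the path and C9 with a charge of -0.14 e at the transition state.

What does the climb cost, and where does the step end? Energies are given in electronic energy at B3LYP-D3(BJ)/def2-TZVP//B3LYP-D3(BJ)/def2-SVP in the gas phase, unless something else is named, and a barrier is counted from the minimum at the reactant end of the path. For this closure the calculation gives a 2.8 kcal/mol barrier in electronic energy above the minimum at the reactant end of the path at B3LYP-D3(BJ)/def2-TZVP//B3LYP-D3(BJ)/def2-SVP in the gas phase. The ring cation then comes out with a reaction energy of -25.3 kcal/mol in electronic energy between the minima at the two ends of the path at B3LYP-D3(BJ)/def2-TZVP//B3LYP-D3(BJ)/def2-SVP in the gas phase.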